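How high is the barrier of the step `c1n[c:1](C2CC2)[n:7][n:8][cH:2]1.CC(C)(Br)[C:5]#[CH:9]>>CC(C)(Br)[c:5]1[cH:2]cn[c:1](C2CC2)[cH:9]1.[N:7]#[N:8]`, and what allowance does a next step of its class need? In the triazine `[cH:2]1cn[c:1](C2CC2)[n:7][n:8]1`, C1 carries a cyclopropyl group and is bonded to N7 and to the unlabelled ring nitrogen. C2 carries a hydrogen and is bonded to N8 and to the unlabelled ring carbon, which carries a hydrogen as well. N7 and N8 are bonded to each other, and neither bears a substituent. In the alkyne `[CH:9]#[C:5]C(C)(C)Br`, C9 is the terminal carbon and carries a hydrogen, while C5 carries a tertiary carbon with two methyl groups and a bromine atom.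

The step drawn here, read from left to right, is a Diels-Alder reaction of a triazine or pyridazine with an alkyne in which dinitrogen leaves in the same kinetic step. From the saddle point the path followed at this level leads down to the aromatic ring and dinitrogen and passes the bicyclic adduct's geometry without stopping at a minimum.

The alkyne joins the triazine through both of its carbons: C2-C5 forms and C1-C9 forms. C2-N8 breaks and N7-C1 breaks, and this frees N7 and N8 from the ring as `[N:7]#[N:8]`, where N7-N8 is a triple bond. C5-C9, a triple bond in the alkyne, becomes a ring bond. The product `CC(C)(Br)[c:5]1[cH:2]cn[c:1](C2CC2)[cH:9]1` holds a new six-membered ring with one nitrogen. In that ring C1 bears the cyclopropyl group next to C9, C5 bears the tertiary carbon with its bromine, and C2 and C9 each bear a hydrogen.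

Gas phase, electronic energies, barriers from the separated molecules; the geometries come from B3LYP-D3(BJ)/def2-SVP. From M06-2X/def2-TZVP to ωB97M-V/def2-TZVP this step's barrier goes from 22.9 kcal/mol to 22.0 kcal/mol: by -0.9 kcal/mol. In its class 296 steps are computed alike, median move -0.5 kcal/mol; between -1.0 kcal/mol and -0.1 kcal/mol fall eight of ten moves: this step lies inside that span. -0.5 kcal/mol: so small is the class's median move between M06-2X/def2-TZVP and ωB97M-V/def2-TZVP; for a next step of this class computed alike the allowance is what matters, 0.5 kcal/mol around the barrier at M06-2X/def2-TZVP with the median added; eight of ten or more of the counted steps lay inside. This step's own barriers, 22.9 kcal/mol at M06-2X/def2-TZVP and 22.0 kcal/mol at ωB97M-V/def2-TZVP, differ by 0.9 kcal/mol; after the median is added the sum, 22.4 kcal/mol, stands 0.4 kcal/mol away, within the allowance. This step does not belong to the 296 steps counted.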